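Looking at this step, what do its two sides contain, and what margin do I keep for a further step like it?

Start with the groups on the reacting atoms in the drawing, `[CH:3]#[N+:4][O-:8].CO/[CH:7]=[CH:5]/[N+](=O)[O-]>>CO[C@H:7]1[O:8][N:4]=[CH:3][C@@H:5]1[N+](=O)[O-]`: a methoxy group sits on C7, a nitro group sits on C5, and each of these two carbons also bears one hydrogen.

As drawn, from left to right, this step is a 1,3-dipolar cycloaddition of a nitrile oxide to an alkene.

On the left, the nitrile oxide is a chain of three heavy atoms: C3 bears one hydrogen and is triply bonded to N4, and N4 is bonded to O8. N4 carries a formal positive charge and O8 a formal negative one. Beside it stands the alkene, with C5 and C7 joined by a double bond and its two groups drawn trans across that bond. On the right stands one molecule, a five-membered ring of C3, N4, O8, C7 and C5. Two bonds are new on this side: C3-C5 forms and O8-C7 forms. C3-N4 drops to a double bond, and C5-C7 drops to a single bond. N4 and O8 carry no formal charge in the product. C5 and C7 are stereocentres there, each drawn with a defined configuration.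

By reaction energy is meant the difference between the separate, relaxed molecules of the two sides; the comparison is of electronic energies in the gas phase; one set of geometries, optimised at B3LYP-D3(BJ)/def2-SVP, serves both levels.

This step's reaction energy reads -35.3 kcal/mol at B3LYP/def2-SVP and -39.8 kcal/mol at B3LYP-D3(BJ)/def2-SVP: a shift of -4.5 kcal/mol.

In this class, with 1,539 steps counted, shifts run from -8.8 kcal/mol to -5.9 kcal/mol in eight cases of ten, with a median of -7.3 kcal/mol; this step is among those counted and lies over that span.

For a further step in this class, the estimate of the reaction energy at B3LYP-D3(BJ)/def2-SVP is the value at B3LYP/def2-SVP less 7.3 kcal/mol, with a margin of 1.5 kcal/mol (how far that span reaches from its median); the margin tells how well the one level can stand in for the other in this class, not how accurate either is.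

Worked on this step, -35.3 kcal/mol less 7.3 kcal/mol makes -42.6 kcal/mol; at B3LYP-D3(BJ)/def2-SVP the calculation gives -39.8 kcal/mol, 2.8 kcal/mol away, outside the margin. This step's reaction energy is better taken from ωB97M-V/def2-TZVP, which on the same geometries gives -47.3 kcal/mol.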